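The forecaster could see the structures, the bonds that change, the level and the medium, and it could see no number of the calculation. The reaction as drawn is `CC[S+:8]([CH2:1][CH3:4])[CH-:6]c1cccc(C#N)c1>>[CH2:4]=[CH2:1].CC[S:8][CH2:6]c1cccc(C#N)c1`. The step drawn here, read from left to right, is an alpha',beta elimination of a free sulfonium ylide over five centres, the ylide carbon taking the beta hydrogen, giving an alkene and a sulfide.

In the reactant, S8 carries the positive formal charge and holds three carbons: one in each of two ethyl groups, and C6. C6 carries the negative formal charge and bears a benzene ring with a cyano group in the meta position. C1 is the carbon of one ethyl group that is bound to S8, and C4 is the end carbon of that group, with H4 on it. As drawn, H4-C6 forms, H4-C4 breaks and C1-S8 breaks, while C4-C1 rises to a double bond. C1 and C4 leave as ethylene. H4 ends on C6, which becomes a methylene between S8 and the ring. The other ethyl group, the ring and the cyano group stay as they are, and both products are neutral.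

From these structures the forecaster reasoned that the basicity of C6 would matter most. It reasoned that the lone pair of C6 would spread into the ring and, mistakenly, toward the cyano group, which in the meta position withdraws inductively but is not conjugated with that lone pair. The forecaster argued that such an ylide should be a weaker base than an alkyl ylide. It expected the pull on an unactivated hydrogen to be harder for that reason, and that the barrier should climb with it. The forecaster thought that a proton transfer unable to run in a straight line would add further cost. Against that, the step should be strongly downhill, with a strong carbon-hydrogen bond formed. The forecaster reasoned that this should pull the transition state somewhat toward the reactant side. It also reasoned that proton transfers between carbons with a bond breaking in the same motion should rarely look very early. The forecaster inferred a barrier from these costs. It expected H4 to sit a little closer to C4 than to C6. It judged that the transition state would be central.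

The energies come next. What follows is electronic energy at ωB97M-V/def2-TZVP on geometries from B3LYP-D3(BJ)/def2-SVP in the gas phase, with each barrier counted from the reactant at its lowest located minimum, wherever nothing else is named. For the whole step the calculation gives a reaction energy that comes to -17.6 kcal/mol between the separate, relaxed molecules of the two sides, in electronic energy at ωB97M-V/def2-TZVP//B3LYP-D3(BJ)/def2-SVP in the gas phase. The climb to the transition state is a barrier that comes to 24.6 kcal/mol above the reactant at its lowest located minimum, in electronic energy at ωB97M-V/def2-TZVP//B3LYP-D3(BJ)/def2-SVP in the gas phase. The blind forecast of 27.0 kcal/mol for the barrier in electronic energy above the reactant at its lowest located minimum at ωB97M-V/def2-TZVP//B3LYP-D3(BJ)/def2-SVP in the gas phase turned out 2.4 kcal/mol too high.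

The geometry of the moving hydrogen is the next question. The reactant end of the path has H4-C4 at 1.10 Å at the reactant end of the path, and the transition state has H4-C4 at 1.25 Å at the transition state. The forecast of 1.33 Å for H4-C4 turned out 0.08 Å too long, which counts as a hit. For the new bond that H4 makes to C6, the product end of the path shows H4-C6 at 1.10 Å at the product end of the path, and the transition state shows H4-C6 at 1.61 Å at the transition state. The forecast of 1.48 Å for H4-C6 turned out 0.13 Å too short. Set side by side, H4-C4 at the transition state, 1.25 Å, is shorter than H4-C6, 1.61 Å. The carbon-sulfur bond remains: the optimised structures have C1-S8 at 1.87 Å at the reactant end of the path, then C1-S8 at 2.46 Å at the transition state.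

Lengths alone leave open how much of each bond survives. By bond order is meant the Wiberg bond order in the IAO basis, by charge the IAO charge, at B3LYP-D3(BJ)/def2-SVP. The hydrogen and sulfur bonds stand at a bond order of 0.63 for H4-C4 at the transition state, a bond order of 0.30 for H4-C6 and a bond order of 0.37 for C1-S8. The pair of carbons bound for ethylene has a bond order of 1.32 for C4-C1. On the sulfur, the path starts with a charge of 0.72 e on S8 at the reactant end of the path and then has a charge of 0.38 e on S8 at the transition state. The ylide carbon starts with a charge of -0.59 e on C6 at the reactant end of the path and then has a charge of -0.41 e on C6 at the transition state.

How far has each bond come? H4-C6 has covered 31% of the way to its product bond order, and H4-C4 has covered 34% of the way to its product bond order. C1-S8 has covered 57% of the way to its product bond order. The path runs in one stage, and along the path H4-C4 and H4-C6 change together. On average the three forming and breaking bonds stand at 41% of their change in bond order at the transition state. The blind forecast that the transition state would be central holds: the transition state is central.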